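`C[C:1]1=[C:6](Oc2ccccc2)[CH2:7][S:9](=O)(=O)[CH2:4]1`

Start with the bonds that have to change, C7-S9, C4-S9, C7-C6, C1-C4 and C6-C1, and look for them in the reaction as drawn: `C[C:1]1=[C:6](Oc2ccccc2)[CH2:7][S:9](=O)(=O)[CH2:4]1>>C[C:1]([C:6](Oc1ccccc1)=[CH2:7])=[CH2:4].O=[S:9]=O`. As drawn, from left to right, this step is a cheletropic loss of sulfur dioxide from a 3-sulfolene to a diene.

What do you have on the left? One molecule, `C[C:1]1=[C:6](Oc2ccccc2)[CH2:7][S:9](=O)(=O)[CH2:4]1`, a five-membered ring made of C1, C6, C7, S9 and C4, with a double bond between C1 and C6. What sits at the reacting atoms? C1 carries a methyl group, C6 carries a phenoxy group, and S9 carries two oxygen atoms, each drawn with a double bond. C4 and C7 are methylene carbons, and they flank S9, one on each side. Notice that the two sides of the ring differ: C7 is attached to the phenoxy-bearing C6, while C4 is attached to the methyl-bearing C1.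

And on the right? Two molecules: the diene `C=C(C)C(=C)Oc1ccccc1`, an open chain, and sulfur dioxide, `O=[S:9]=O`, which contains S9.

Which bonds are gone? C7-S9 breaks, and C4-S9 breaks, and those two are the only bonds drawn as lost. Does any new pair of atoms become bonded? No. What you find on the product side instead are new double bonds: C7-C6 rises to a double bond, and C1-C4 rises to a double bond. Between them, C6-C1 drops to a single bond. C4 and C7 are now the two methylene ends of the diene.

Both reaction energies are taken between the separate, relaxed molecules of the two sides, the reactant side's energy being taken off the product side's; energies, geometries and harmonic frequencies alike come from B3LYP-D3(BJ)/def2-SVP, gas phase; the class is one in which one molecule becomes two. This step's reaction energy: 10.0 kcal/mol in electronic energy, 6.4 kcal/mol with zero-point energy; the correction is -3.6 kcal/mol. Zero-point energy is what vibrations hold even at absolute zero; one molecule ends as two, so some vibrations have turned into free motion, and the product side holds less zero-point energy. Over all 8,144 computed steps in which one molecule becomes two, whatever their class, none larger than 24 non-hydrogen atoms, the median correction is -3.8 kcal/mol, four in five from -5.0 kcal/mol to -2.4 kcal/mol; for any such step of a class not counted here: take 3.8 kcal/mol off its electronic reaction energy; margin 1.4 kcal/mol. Narrowed to this class (493 counted steps) the median correction is -3.5 kcal/mol and four in five fall between -3.8 kcal/mol and -3.2 kcal/mol; this step lies inside that range. The class's rule gives a further step's reaction energy with zero-point energy as its electronic reaction energy less 3.5 kcal/mol, give or take 0.3 kcal/mol, that range's farthest reach from its median; it is the correction's spread that the margin measures: how accurate the reaction energy is at this level is another matter. For this step the count of molecules alone leads to 6.2 kcal/mol, the calculation to 6.4 kcal/mol: a gap of 0.2 kcal/mol, inside the count's margin of 1.4 kcal/mol. With the class's median instead, 10.0 kcal/mol less 3.5 kcal/mol makes 6.5 kcal/mol, 0.1 kcal/mol away from the computed 6.4 kcal/mol, inside the class's margin of 0.3 kcal/mol; of the two the class's rule lands nearer. B3LYP-D3(BJ)/def2-SVP puts this step's electronic reaction energy too low: on the same geometries ωB97M-V/def2-TZVP gives +18.2 kcal/mol.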